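`CC[CH2:8]\[CH:7]=[CH:6]/[CH:11]=[CH:1]\[CH:10]=[CH:3]\C(F)(F)F`

The bond H8-C8 has to break and the bond H8-C3 has to form. Along the chain between those two carbons the drawing also trades its double bonds: C8-C7, C6-C11 and C1-C10 each rise to a double bond, while C7-C6, C11-C1 and C10-C3 each drop to a single bond. C8 carries the ethyl group and C3 carries the trifluoromethyl group. The step as drawn is `CC[CH2:8]\[CH:7]=[CH:6]/[CH:11]=[CH:1]\[CH:10]=[CH:3]\C(F)(F)F>>CC\[CH:8]=[CH:7]/[CH:6]=[CH:11]\[CH:1]=[CH:10]/[CH2:3]C(F)(F)F`.

As drawn, from left to right, this step is a [1,7]-sigmatropic hydrogen shift.

How high is the saddle point of this step? A sceptic asks something else before accepting any figure: what kind of energy is being quoted, from which zero is it counted, and with which method? What follows is electronic energy at ωB97M-V/def2-TZVP on geometries from B3LYP-D3(BJ)/def2-SVP in the gas phase wherever nothing else is named, with each barrier counted from the reactant at its lowest located minimum. On that footing the calculation finds a barrier of 27.7 kcal/mol in electronic energy above the reactant at its lowest located minimum at ωB97M-V/def2-TZVP//B3LYP-D3(BJ)/def2-SVP in the gas phase.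

Does that figure survive once the molecule is allowed to vibrate? Zero-point energy is the vibrational energy that a molecule keeps even in its lowest state, and a bare electronic energy leaves it out. Counting it, the step shows a barrier of 25.1 kcal/mol in electronic energy with zero-point energy above the reactant at its lowest located minimum at ωB97M-V/def2-TZVP//B3LYP-D3(BJ)/def2-SVP in the gas phase. As a shift, going from electronic energy to electronic energy with zero-point energy at B3LYP-D3(BJ)/def2-SVP in the gas phase lowers the barrier, counted from the reactant at its lowest located minimum, by 2.6 kcal/mol.

Enthalpy is the next kind to examine. Here the step shows a barrier of 24.2 kcal/mol in enthalpy above the reactant at its lowest located minimum at ωB97M-V/def2-TZVP//B3LYP-D3(BJ)/def2-SVP in the gas phase. As a shift, going from electronic energy to enthalpy at B3LYP-D3(BJ)/def2-SVP in the gas phase lowers the barrier, counted from the reactant at its lowest located minimum, by 3.5 kcal/mol.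

What about free energy, taken in the harmonic treatment? The saddle point now stands at a barrier of 27.9 kcal/mol in free energy (harmonic, 1 atm) above the reactant at its lowest located minimum at ωB97M-V/def2-TZVP//B3LYP-D3(BJ)/def2-SVP in the gas phase. Put as a shift, going from electronic energy to free energy (harmonic, 1 atm) at B3LYP-D3(BJ)/def2-SVP in the gas phase moves the barrier, counted from the reactant at its lowest located minimum, by 0.2 kcal/mol, which counts as about the same.

Can the treatment of the low modes alter this? With that treatment the step has a barrier of 26.7 kcal/mol in free energy (low modes after Grimme, 1 atm) above the reactant at its lowest located minimum at ωB97M-V/def2-TZVP//B3LYP-D3(BJ)/def2-SVP in the gas phase.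

The standard state remains to be tested, for both treatments. One treatment gives a barrier of 27.9 kcal/mol in free energy (harmonic, 1 M) above the reactant at its lowest located minimum at ωB97M-V/def2-TZVP//B3LYP-D3(BJ)/def2-SVP in the gas phase. The other gives a barrier of 26.7 kcal/mol in free energy (low modes after Grimme, 1 M) above the reactant at its lowest located minimum at ωB97M-V/def2-TZVP//B3LYP-D3(BJ)/def2-SVP in the gas phase.

A further question concerns the method itself: what happens when the geometries stay fixed and only the energy evaluation is exchanged? The barrier in electronic energy above the reactant at its lowest located minimum in the gas phase, always with the saddle point and the minima on both sides as optimised at B3LYP-D3(BJ)/def2-SVP, comes to 20.8 kcal/mol at B3LYP-D3(BJ)/def2-SVP, 25.6 kcal/mol at M06-2X/6-311+G(d,p), 24.8 kcal/mol at ωB97X-D/6-311+G(d,p) and 27.7 kcal/mol at ωB97M-V/def2-TZVP. Taken one at a time, going from B3LYP-D3(BJ)/def2-SVP to M06-2X/6-311+G(d,p)//B3LYP-D3(BJ)/def2-SVP, in electronic energy in the gas phase, raises the barrier, counted from the reactant at its lowest located minimum, by 4.8 kcal/mol. Likewise, going from B3LYP-D3(BJ)/def2-SVP to ωB97X-D/6-311+G(d,p)//B3LYP-D3(BJ)/def2-SVP, in electronic energy in the gas phase, raises the barrier, counted from the reactant at its lowest located minimum, by 4.0 kcal/mol.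

Where does the step lead once the hydrogen has reached C3? The step has a reaction energy in electronic energy between the minima at the two ends of the path at B3LYP-D3(BJ)/def2-SVP in the gas phase that comes to -3.3 kcal/mol. It also has a reaction energy in electronic energy between the minima at the two ends of the path at ωB97M-V/def2-TZVP//B3LYP-D3(BJ)/def2-SVP in the gas phase that comes to -5.6 kcal/mol.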